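`Fc1cccc([C:6]([C:5]2=[C:2]([CH3:1])CCC2)=[O:4])c1>>Fc1cccc(/[C:6](=[C:5]2\CCC[C:2]2=[CH2:1])[OH:4])c1`

`CC(C)(C)[C:6]([C:5]1=[C:2]([CH3:1])CCC1)=[O:4]>>CC(C)(C)/[C:6](=[C:5]1\CCC[C:2]1=[CH2:1])[OH:4]`

As drawn, from left to right, either reaction is a [1,5] sigmatropic shift of hydrogen from a methyl group, cis to the carbonyl group, to the oxygen of an enone or enal, giving a dienol.

The 3-fluorophenyl member and the tert-butyl member share one core: a cyclopentene ring of five carbon atoms. One alkene carbon of that ring, C2, carries the methyl carbon C1. The other alkene carbon, C5, carries the ketone carbon C6, whose oxygen is O4. The hydrogen that travels is H1, one of the three on C1.

The bond changes are the same for both members. H1-C1 breaks and H1-O4 forms. Along the chain of atoms between them, C1-C2 rises to a double bond, C2-C5 drops to a single bond, C5-C6 rises to a double bond and C6-O4 drops to a single bond.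

One group differs, and it stands on C6: a benzene ring with a fluorine at its meta position in the 3-fluorophenyl member, and a tert-butyl group in the tert-butyl member. So the group is attached directly to a reacting atom, the carbon that swaps its double bond from O4 to C5. It sits next to O4, the atom that takes up H1, and stays bonded to C6 by a single bond on both sides of the drawing. The fluorine lies further off, out on the benzene ring.

Each product has a hydroxyl group on C6, and its ring now carries two double bonds pointing outward from neighbouring ring carbons: one to C6, the other to a methylene end, C1.

Which barrier is the lower is said only for gaps over 1.0 kcal/mol; a barrier means, for both members, the height above the reactant at its lowest located minimum; one set of geometries, from B3LYP-D3(BJ)/def2-SVP, serves both kinds of energy, and the harmonic frequencies come from there too; the level B3LYP-D3(BJ)/def2-SVP and the gas phase apply to every barrier here; to get the zero-point-corrected energy, the harmonic vibrations' zero-point energy is added to the electronic energy.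

In electronic energy the calculation gives 28.1 kcal/mol for the 3-fluorophenyl member and 29.0 kcal/mol for the tert-butyl member; at 0.9 kcal/mol apart the two are too close to call.

The barriers in the zero-point-corrected energy are 25.3 kcal/mol for the 3-fluorophenyl member and 26.4 kcal/mol for the tert-butyl member; the 3-fluorophenyl member's is the lower by 1.1 kcal/mol.

Between electronic energy and the zero-point-corrected energy the two barriers move by -2.8 kcal/mol (the 3-fluorophenyl member) and -2.6 kcal/mol (the tert-butyl member); the gap, the tert-butyl member's barrier less the 3-fluorophenyl member's, goes from +0.9 kcal/mol to +1.1 kcal/mol: a move of 0.2 kcal/mol.

Over 148 counted pairs, made of 120 reactions of this class, by size, the median move is 2.6 kcal/mol for a barrier and 0.1 kcal/mol for a gap, and eight gaps of ten move by 0.1 kcal/mol or less; of the 54 pairs whose gap is called in electronic energy, the order in the zero-point-corrected energy is the same in 51, the reverse in none and too close to call in 3; this pair is one of those counted.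

Where a further pair of the class comes in, the estimate of the gap in the zero-point-corrected energy is the gap in electronic energy, to within 0.1 kcal/mol in eight cases of ten; the barriers themselves move at least twice as far: 2.6 kcal/mol in the median against 0.1 kcal/mol; these numbers are on the change of the kind of energy alone, not on how true the harmonic treatment is.

For this pair the gap's move is 0.2 kcal/mol: beyond the 0.1 kcal/mol that covers eight cases of ten; in electronic energy the two are too close to call; in the zero-point-corrected energy the 3-fluorophenyl member has the lower barrier.

How often such an estimate holds was counted on some computed cases of the class; for further cases it may hold less often.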